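The bonds to make and break can be read off `Fc1cc(F)cc([C:3]#[CH:9])c1.C[S:7][OH:2]>>C[S@:7]([C:3](c1cc(F)cc(F)c1)=[CH2:9])=[O:2]`: C9-H2 and C3-S7 form, and O2-H2 breaks. The step drawn here, read from left to right, is a syn addition of a sulfenic acid to an alkyne over five centres, giving the vinyl sulfoxide. Partner A is `[CH:9]#[C:3]c1cc(F)cc(F)c1`, which bears C3 and C9, and partner B is `C[S:7][OH:2]`, which bears O2, H2 and S7.

C3 and C9 are the two carbons of the triple bond, drawn double on the right. The ring with its two fluorine atoms stands on C3, and C9 carries a hydrogen of its own. On the other side, S7 bears a methyl group and O2, and O2 bears H2. So H2 must travel from O2 to C9, S7 must bind C3, and O2 stays on S7 as the sulfoxide oxygen, with O2-S7 going from single to double in the drawing.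

How far apart do these atoms stand at the saddle point? In the reactant, the calculation has an O2-H2 distance of 0.97 Å at the reactant end of the path. The optimised saddle point carries a single imaginary frequency of 792i cm-1 and has C9-H2 at 1.46 Å and C3-S7 at 2.39 Å and O2-H2 at 1.15 Å at the transition state.

How much of each change has happened there? The bond orders are of Wiberg's kind, in the IAO basis and the charges are IAO charges, at B3LYP-D3(BJ)/def2-SVP. C9-H2 has made 37% of its change in bond order at the transition state, and O2-H2 has made 37% of its change in bond order. C3-S7 has made 43% of its change in bond order.

Do the two bonds to H2 move as a pair along the path? Along the path O2-H2 and C9-H2 change together, and O2-H2 and C9-H2 are about equally far along at the transition state.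

Where does the saddle point lie between reactant and product? On average the three forming and breaking bonds stand at 39% of their change in bond order at the transition state, and the transition state is early. Is there an intermediate on the way? The path has a single stage.

Which partner gives electrons on the way up? Partner B has given up 0.18 e of charge at the transition state, and partner A has taken up 0.18 e of charge at the transition state. Sulfur is the atom to look at on partner B: the calculation has S7 with a charge of 0.32 e at the reactant end of the path and S7 with a charge of 0.62 e at the transition state. Which pairing of frontier orbitals lies closer in energy? The gap from the HOMO of partner A to the LUMO of partner B at B3LYP-D3(BJ)/def2-SVP, 6.9 eV, is larger than the gap from the HOMO of partner B to the LUMO of partner A at B3LYP-D3(BJ)/def2-SVP, 4.6 eV.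

Which atoms carry the motion across the saddle point? Of the stretching of the three forming and breaking bonds in the imaginary mode, C9-H2 makes up 56%, and of the stretching of the three forming and breaking bonds in the imaginary mode, O2-H2 makes up 43%. Of the stretching of the three forming and breaking bonds in the imaginary mode, C3-S7 makes up 2%.

How high is the climb? The level is ωB97X-D/def2-TZVP//B3LYP-D3(BJ)/def2-SVP in the gas phase, the energies are given in electronic energy and a barrier is counted from the separated molecules, unless something else is named. For this step the calculation arrives at a barrier that comes to 12.4 kcal/mol in electronic energy above the separated molecules at ωB97X-D/def2-TZVP//B3LYP-D3(BJ)/def2-SVP in the gas phase.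

What does it take to bend the partners into shape? In the calculation, the 18.7 kcal/mol of electronic energy to distort partner A, the 17.6 kcal/mol of electronic energy to distort partner B and the electronic interaction energy of -30.1 kcal/mol between them add up to the barrier of 6.2 kcal/mol in electronic energy above the separated molecules at B3LYP-D3(BJ)/def2-SVP in the gas phase.

Where does the step end? The step closes with a reaction energy that comes to -32.8 kcal/mol in electronic energy between the separate, relaxed molecules of the two sides at ωB97X-D/def2-TZVP//B3LYP-D3(BJ)/def2-SVP in the gas phase.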